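Which atoms change partners in this step, and what can I carry over to a further step of its kind?

Start with the groups on the drawing: `C[C:9](Cl)=[CH2:7].O=[N+]([O-])c1cccc([C:4](=[O:10])[O:6][OH:5])c1>>C[C@:9]1(Cl)[CH2:7][O:5]1.O=[N+]([O-])c1cccc([C:4]([OH:10])=[O:6])c1`.

As drawn, from left to right, this step is an epoxidation of an alkene by a peracid (the Prilezhaev reaction).

On the alkene, C9 carries a methyl group and a chlorine atom, and its double bond runs to C7, a methylene end with no other substituent. On the peracid, O10 is doubly bonded to C4, C4 is singly bonded to O6, O6 is bonded to O5, and O5 carries H5. C4 stands on a benzene ring, and a nitro group sits on that ring in a meta position to C4.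

Now look at the product side. The alkene has become an epoxide, with a three-membered ring of two carbons and one oxygen. O5 leaves O6 and passes to the alkene carbons: C7-O5 and C9-O5 are new bonds, O5-O6 breaks, and C7-C9 drops to a single bond. The drawing gives C9 one definite configuration.

The peracid has become a carboxylic acid, meta-nitrobenzoic acid. H5 leaves O5 and passes to O10: O5-H5 breaks and H5-O10 forms. At C4, the two oxygens trade roles: O6-C4 rises to a double bond, and C4-O10 drops to a single bond.

The energies are electronic, in the gas phase; the geometries come from B3LYP-D3(BJ)/def2-SVP and stay the same at both levels; a reaction energy is the difference between the separate, relaxed molecules of the two sides. At B3LYP-D3(BJ)/def2-SVP this step's reaction energy is -50.2 kcal/mol; at ωB97M-V/def2-TZVP it is -51.8 kcal/mol: a shift of -1.6 kcal/mol. Among the 503 steps counted for this class, shifts run from -2.8 kcal/mol to -1.4 kcal/mol in eight cases of ten, with a median of -2.0 kcal/mol; this step, one of those counted, lies inside that span. As to a further step of the class, take 2.0 kcal/mol off the value at B3LYP-D3(BJ)/def2-SVP, and the result estimates that step's reaction energy at ωB97M-V/def2-TZVP; 0.8 kcal/mol is the margin, that span's farthest reach from its median; the margin is on the shift between the two levels alone, not on how accurate either level is. On this step: -50.2 kcal/mol less 2.0 kcal/mol gives -52.2 kcal/mol; the calculation at ωB97M-V/def2-TZVP has -51.8 kcal/mol; the two values lie 0.4 kcal/mol apart, inside the margin.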